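On the left of `O=[c:9]1[o:3][n:2][c:5](-[c:1]2cccc(-c3ccc(Br)cc3)c2)[o:4]1>>O=[C:9]=[O:3].Brc1ccc(-c2ccc[c:1]([N:2]=[C:5]=[O:4])c2)cc1`, an aryl group sits on C5 and a carbonyl oxygen sits on C9. As drawn, from left to right, this step is a loss of carbon dioxide from a dioxazolone to an isocyanate (the Lossen type). The reactant is one molecule, built on a five-membered ring that holds two carbons, two oxygens and one nitrogen. In that ring C9 is bonded to O3 and O4, O3 is bonded to N2, N2 is double-bonded to C5, and C5 is bonded to O4. C9 therefore carries three oxygens: O3, O4 and the carbonyl oxygen outside the ring. N2 bears no substituent of its own; its only neighbours are O3 and C5. The aryl group on C5 is attached through C1, a carbon of a benzene ring, and that ring carries a para-bromophenyl group meta to C1. The right side holds two molecules. One is carbon dioxide, in which C9 is double-bonded to O3 and to the former carbonyl oxygen. The other is the aryl isocyanate, a chain running from C1 through N2 and C5 to O4 and ending in that oxygen. Between the two sides, C1-N2 forms as the one new bond. Three bonds are gone: C1-C5 breaks, N2-O3 breaks and C9-O4 breaks. C1 thus passes from C5 to N2. C5-O4 rises to a double bond, and O3-C9 rises to a double bond. Both levels are run on one set of geometries, from B3LYP-D3(BJ)/def2-SVP; electronic energies in the gas phase are used throughout; reaction energies are differences between the separate, relaxed molecules of the two sides. This step's reaction energy reads -44.7 kcal/mol at B3LYP/def2-SVP and -41.1 kcal/mol at B3LYP-D3(BJ)/def2-SVP: a shift of +3.6 kcal/mol. In this class, with 256 steps counted, shifts run from +3.2 kcal/mol to +4.2 kcal/mol in eight cases of ten, with a median of +3.5 kcal/mol; this step is among those counted and lies inside that span. For a further step in this class, add 3.5 kcal/mol to the value at B3LYP/def2-SVP, and the result estimates that step's reaction energy at B3LYP-D3(BJ)/def2-SVP; 0.7 kcal/mol is the margin (how far that span reaches from its median); that margin is on the change of level alone. For this step the rule yields -44.7 kcal/mol plus 3.5 kcal/mol, that is -41.2 kcal/mol, against -41.1 kcal/mol at B3LYP-D3(BJ)/def2-SVP, a gap of 0.1 kcal/mol, inside the margin.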